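`COc1ccccc1[C:7]#[N+:1][N-:6][C:9](OC)=[CH2:5]`

How much of the C7-C5 bond has to exist at the top of the climb here? Note to self, start from the drawing. The step as drawn: `COc1ccccc1[C:7]#[N+:1][N-:6][C:9](OC)=[CH2:5]>>COc1ccccc1[C:7]1=[N:1][N:6]=[C:9](OC)[CH2:5]1`. As drawn, from left to right, this step is a 1,5-electrocyclisation of an N-vinyl nitrile imine.

Left side: C7 carries an ortho-methoxyphenyl ring and is triply bonded to N1, which has the formal plus charge. N6 next to it has the formal minus charge and is joined to C9. C9 holds a methoxy group and a double bond out to C5, the methylene end. Right side: no formal charges remain, and the product holds a five-membered ring with two nitrogens side by side. One bond forms, C7-C5, joining the two ends of the chain. The rest is reshuffling: N6-C9 rises to a double bond, C9-C5 drops to a single bond, and C7-N1 is drawn triple on the left and double on the right. Open points: does the new bond get going while C9-C5 still looks like a double bond? Does charge move between the two carbons that meet? What does the whole thing cost, and where does it end?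

Now the saddle point, which has a single imaginary frequency of 375i cm-1. The optimised structure shows C7-C5 measuring 2.44 Å at the transition state, next to C7-C5 measuring 1.51 Å at the product end of the path. By bond order is meant the Wiberg bond order in the IAO basis, by charge the IAO charge, at B3LYP-D3(BJ)/def2-SVP. How far has each bond come there? The saddle point has a C7-C5 bond order of 0.30 at the transition state. C7-C5 stands at 25% of its change in bond order. Along the chain the structure shows a C9-C5 bond order of 1.47, an N6-C9 bond order of 1.27 and a C7-N1 bond order of 2.00. The transition state is early, and along the path the bonds change in one stage.

Do the two carbons that meet trade charge? The path opens with a charge of 0.07 e on C7 at the reactant end of the path and a charge of -0.45 e on C5. The saddle point carries a charge of 0.04 e on C7 at the transition state and a charge of -0.43 e on C5.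

Now the price. Unless something else is named, an energy here is an electronic energy with zero-point energy at ωB97M-V/def2-TZVP on geometries from B3LYP-D3(BJ)/def2-SVP in the gas phase and a barrier is counted from the minimum at the reactant end of the path. For the climb the calculation gives a 10.6 kcal/mol barrier above the minimum at the reactant end of the path, in electronic energy with zero-point energy at ωB97M-V/def2-TZVP//B3LYP-D3(BJ)/def2-SVP in the gas phase. Does a continuum medium shift that climb? The barrier, counted from the reactant at its lowest located minimum, moves by 0.3 kcal/mol on the way from the gas phase into the SMD (solvation model based on density) continuum model of acetonitrile, at B3LYP-D3(BJ)/def2-SVP, in electronic energy: the two values count as about the same. And the end of the step? The step closes with a reaction energy of -53.0 kcal/mol between the minima at the two ends of the path, in electronic energy with zero-point energy at ωB97M-V/def2-TZVP//B3LYP-D3(BJ)/def2-SVP in the gas phase.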